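`CC(O)(O)[N:5]=[C:3]=O.C=[CH:7]C`

Which bonds have to be made and broken among the named atoms C3, N5, C7 and H7 in `CC(O)(O)[N:5]=[C:3]=O.C=[CH:7]C>>C=[C:7](C)[C:3](=O)[NH:5]C(C)(O)O`? A carbon-carbon bond forms, a hydrogen-nitrogen bond forms, a carbon-hydrogen bond breaks and a carbon-nitrogen double bond becomes a single bond: this step and the other members of its class, steps that start from two molecules, taken from a public data set and computed anew, share this pattern of bonds. In the steps of one class the same bonds change and the same ones share an atom; the members have at most 10 non-hydrogen atoms.

What are the two molecules that meet? The isocyanate `CC(O)(O)[N:5]=[C:3]=O` has C3 between N5 and an oxygen atom, with a double bond to each, and C3 bears no hydrogen. N5 bears no hydrogen either. Its second neighbour is a carbon atom that carries a methyl group and two hydroxyl groups and has no hydrogen of its own. Propene, `C=[CH:7]C`, is the partner. Its C7 is the middle carbon of the three: it bears a methylene end through a double bond, a methyl group and H7, its one hydrogen. Neither molecule holds a ring, and no atom on either side of the reaction carries a formal charge.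

Which atoms are joined, and which are parted? C3-C7 forms, between the isocyanate and propene. C7-H7 breaks, and N5-H7 forms. N5-C3 drops to a single bond. Two bonds form and one breaks, with two molecules going in and one coming out.

What shape do the reacting atoms take at the saddle point? There C3, N5, H7 and C7 form a ring of four atoms.

What is new in the product, `C=[C:7](C)[C:3](=O)[NH:5]C(C)(O)O`? It is an amide: C7 bears the carbonyl carbon C3 where H7 stood, and N5 bears the former H7.

Measured from the separated molecules, the two barriers share one level, B3LYP-D3(BJ)/def2-SVP, which also gave geometries and harmonic frequencies; each gas counts as ideal, 1 atm, 298.15 K; in this class two molecules meet at the saddle point. A free energy of activation holds more than the electronic barrier: the changes in zero-point energy and thermal enthalpy, and the entropy change times minus the temperature. For this step the calculation gives 54.9 kcal/mol in electronic energy and 66.1 kcal/mol in free energy: its correction is +11.2 kcal/mol. The entropy term alone comes to +13.3 kcal/mol: at the saddle point two molecules move as one unit, and free motion has turned into vibration. In the 75 steps counted for this class the median correction is +9.0 kcal/mol, four in five from +7.4 kcal/mol to +11.2 kcal/mol; this step's correction lies at the upper end of that range. Adding 9.0 kcal/mol to the electronic barrier of each of these steps gave the one in free energy to within 2.2 kcal/mol in at least four cases in five: the margin to keep. 54.9 kcal/mol plus 9.0 kcal/mol makes 63.9 kcal/mol; computed: 66.1 kcal/mol; the gap, 2.2 kcal/mol, lies inside the margin.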